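The forecaster could see the two drawn structures, the bonds that change, and the method to be used; it could see no energy, no length and no bond order. The reactant is `[H]/N=C(N)/C(O)=C\C` and the product is `CC(N)C(O)=C=N`, and with labels the step reads `[H]/[N:9]=[C:8](/[C:6](O)=[CH:4]\C)[NH2:2]>>C[CH:4]([C:6](O)=[C:8]=[NH:9])[NH2:2]`. The drawing already says much. The amino nitrogen N2 sits on C8, the carbon that also carries the imine nitrogen N9. C8 is joined to C6, which bears the hydroxyl group, and C6 is doubly bonded to C4, which carries the methyl group. In the product N2 stands on C4. The bond N2-C4 forms and the bond C8-N2 breaks. C6-C4 drops to a single bond, and C6-C8 rises to a double bond. No proton changes its place. The reacting atoms N2, C8, C6 and C4 form a ring of four atoms at the transition state.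

From these structures the forecaster reasoned that N2 would have to bridge C8 and C4 at once. It reasoned that the migrating nitrogen could not keep good overlap with both ends in a ring of this size, so the barrier should lie above that of ordinary pericyclic steps. The forecaster thought that the hydroxyl group and the imine nitrogen might take up some partial charge at the two ends (mistakenly for the hydroxyl group, which sits on the middle carbon C6 and not at either end), but it expected this help to count for less than the cost of the four-membered arrangement. The forecaster judged the cumulated product to be less stabilised than the conjugated reactant, so it expected the step to cost energy. On that ground it expected a late transition state. Both partial bonds should then be stretched to about the same degree, and the forecaster expected the breaking bond to be the longer of the two.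

The geometry of the saddle point comes first. The optimised structure has N2-C4 measuring 1.84 Å at the transition state, against N2-C4 measuring 1.46 Å at the product end of the path. The blind forecast of 2.05 Å for N2-C4 at the transition state came out 0.21 Å too long. The other bond of the amino group starts as C8-N2 measuring 1.37 Å at the reactant end of the path, and the saddle point shows C8-N2 measuring 1.52 Å at the transition state. For this second distance, the forecast of 2.15 Å for C8-N2 came out 0.63 Å too long.

How the two bonds share the motion across the saddle point can be read from the vibration. The structure has a single imaginary frequency of 707i cm-1, and of the stretching of the two forming and breaking bonds in the imaginary mode, N2-C4 makes up 96%.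

The next question is how far each bond has come. A convention is needed here: by bond order is meant the Wiberg bond order in the IAO basis, by charge the IAO charge, at B3LYP-D3(BJ)/def2-SVP. By that count N2-C4 stands at 58% of its change in bond order at the transition state, while C8-N2 stands at 28% of its change in bond order. The two forming and breaking bonds have made 43% of their change in bond order on average. On the place of the saddle point along the path, the blind forecast that the transition state would be late does not hold: the transition state is central.

The sequence along the whole path is a separate matter. Along the path N2-C4 changes before C8-N2, and the path runs in two stages through a single transition state, with no minimum between them.

What remains is the energy. Throughout, the level is ωB97M-V/def2-TZVP//B3LYP-D3(BJ)/def2-SVP in the gas phase and the energies are given in electronic energy, unless something else is named; a barrier is counted from the minimum at the reactant end of the path. The two ends of the path are separated by a reaction energy of 31.1 kcal/mol in electronic energy between the minima at the two ends of the path at ωB97M-V/def2-TZVP//B3LYP-D3(BJ)/def2-SVP in the gas phase. The climb to the four-membered saddle point comes out as a 77.3 kcal/mol barrier in electronic energy above the minimum at the reactant end of the path at ωB97M-V/def2-TZVP//B3LYP-D3(BJ)/def2-SVP in the gas phase. The blind forecast of 55.0 kcal/mol for the barrier in electronic energy above the minimum at the reactant end of the path at ωB97M-V/def2-TZVP//B3LYP-D3(BJ)/def2-SVP in the gas phase came out 22.3 kcal/mol too low.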